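`C[CH2:8][OH:3].C[C:2](C)=[N:6]c1c(F)c(F)c(F)c(F)c1F`

What does trading a 4-bromophenyl group for a pentafluorophenyl group on N6 do to the barrier and to the transition state? I start by writing down the pentafluorophenyl reaction: `C[CH2:8][OH:3].C[C:2](C)=[N:6]c1c(F)c(F)c(F)c(F)c1F>>C[CH:8]=[O:3].C[CH:2](C)[NH:6]c1c(F)c(F)c(F)c(F)c1F`. I read it atom by atom. H3 leaves O3 and goes to N6. H8 leaves C8 and goes to C2. So two bonds form, H8-C2 and H3-N6, and two break, H8-C8 and O3-H3. C8-O3 rises to a double bond. C2-N6 drops to a single bond.

The other member starts from `C[C:2](C)=[N:6]c1ccc(Br)cc1` and the same alcohol, `CCO`. I compare that partner with `C[C:2](C)=[N:6]c1c(F)c(F)c(F)c(F)c1F`. One ring carries a single bromine para to N6. The other carries fluorine on all five free ring positions. That ring is bonded directly to N6, an atom that takes up a new bond. C2, the other atom taking up a hydrogen, is joined to N6.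

Three questions, then. How far apart are the two barriers? Which bonds differ at the transition state? Where does each reaction end?

Energies come now, and the level is ωB97M-V/def2-TZVP//B3LYP-D3(BJ)/def2-SVP in the gas phase, the energies are given in electronic energy and a barrier is counted from the separated molecules, unless something else is named. In the calculation, from the 4-bromophenyl member to the pentafluorophenyl member the barrier in electronic energy above the separated molecules at ωB97M-V/def2-TZVP//B3LYP-D3(BJ)/def2-SVP in the gas phase goes up by 3.5 kcal/mol, from 29.1 kcal/mol to 32.6 kcal/mol.

Now the two transition states, bond by bond. The changed ring stands on N6. The bond to ask about is H3-N6. How long is it in each optimised structure? H3-N6 at the transition state of the 4-bromophenyl member, 1.12 Å, is shorter than that bond at the transition state of the pentafluorophenyl member, 1.18 Å.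

H3 has a second partner, O3. What about O3-H3? O3-H3 at the transition state of the pentafluorophenyl member, 1.31 Å, is shorter than that bond at the transition state of the 4-bromophenyl member, 1.41 Å. I want its progress too, and bond orders are Wiberg bond orders in the IAO basis, at B3LYP-D3(BJ)/def2-SVP. Here the share of its change in bond order that O3-H3 has made at the transition state of the pentafluorophenyl member, 60%, is smaller than that at the transition state of the 4-bromophenyl member, 67%.

Then I turn to the other hydrogen, H8, starting at C2. H8-C2 at the transition state of the 4-bromophenyl member, 1.53 Å, is longer than that bond at the transition state of the pentafluorophenyl member, 1.48 Å. I check what remains of that transfer. The two members are about the same in the H8-C8 distance, the share of its change in bond order that H8-C2 has made and the share of its change in bond order that H8-C8 has made, all at the transition state.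

How does each member balance its own bonds? I take the 4-bromophenyl member. O3-H3 and H3-N6 are about equally far along at the transition state of the 4-bromophenyl member, and at the transition state of the 4-bromophenyl member, H8-C8 is less advanced than O3-H3. Now the pentafluorophenyl member. H3-N6 and O3-H3 are about equally far along at the transition state of the pentafluorophenyl member, and O3-H3 is further along than H8-C8 at the transition state of the pentafluorophenyl member. Where on the path do these saddle points stand? The transition state is central in both members.

Where does the step end? The reaction energy in electronic energy between the separate, relaxed molecules of the two sides at ωB97M-V/def2-TZVP//B3LYP-D3(BJ)/def2-SVP in the gas phase for the 4-bromophenyl member, -5.7 kcal/mol, and that for the pentafluorophenyl member, -5.2 kcal/mol, are about the same.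

I also set a second pair of barriers beside the first, and the barrier in electronic energy above the separated molecules at B3LYP-D3(BJ)/def2-SVP in the gas phase for the 4-bromophenyl member, 17.6 kcal/mol, is lower than that for the pentafluorophenyl member, 21.2 kcal/mol.

Does the barrier go along with the O3-H3 distance at the transition state?

In this pair the lower barrier in electronic energy above the separated molecules at ωB97M-V/def2-TZVP//B3LYP-D3(BJ)/def2-SVP in the gas phase goes with the longer O3-H3 distance at the transition state.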